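The bonds that have to be made and broken are read from the labelled reaction `C[C:9]#[N+:4][N-:6][C:1](c1cccc(C#N)c1)=[O:8]>>C[c:9]1[n:4][n:6][c:1](-c2cccc(C#N)c2)[o:8]1`. As drawn, from left to right, this step is a ring closure of an N-acyl nitrile imine to a 1,3,4-oxadiazole. One bond has to be made, C9-O8, and no pair of bonded atoms comes apart altogether; the remaining changes are changes of drawn bond order. The reactant `C[C:9]#[N+:4][N-:6][C:1](=[O:8])c1cccc(C#N)c1` is an open chain running from C9 through N4 and N6 to the acyl carbon C1, whose oxygen O8 is terminal. It carries two formal charges, a plus on N4 and a minus on N6. The product `C[c:9]1[n:4][n:6][c:1](-c2cccc(C#N)c2)[o:8]1` is a neutral five-membered ring with one oxygen and two nitrogens in it. O8 is bonded to C1 alone on the reactant side and to both C1 and C9 on the product side, and the new bond C9-O8 closes the ring. C1-O8 drops to a single bond. N6-C1 rises to a double bond. C9-N4 is a triple bond in the reactant and a double bond in the Kekulé drawing of the product. The two formal charges are absent from the product. Of the two carbons that become ring members, C9 bears a methyl group and C1 a phenyl ring with a cyano group meta to the point of attachment. Throughout this class one molecule becomes another; the level is B3LYP-D3(BJ)/def2-SVP in the gas phase, for geometries and harmonic frequencies too; each reaction energy is the difference between the reactant and the product, each at its lowest located minimum: what the product side has, less what the reactant side has; free energies are for ideal gases at 298.15 K, each species at 1 atm. This step's reaction energy: -30.6 kcal/mol in electronic energy, -26.3 kcal/mol in free energy; the correction is +4.3 kcal/mol. Zero-point energy and thermal enthalpy give +0.8 kcal/mol of the correction, the entropy term +3.5 kcal/mol. Over all 14,077 computed steps in which one molecule becomes another, whatever their class, none larger than 26 non-hydrogen atoms, the corrections centre on a median of 0.0 kcal/mol, with four in five between -1.7 kcal/mol and +2.8 kcal/mol; for a step whose class is not counted, that gives: the electronic reaction energy as it stands, margin 2.8 kcal/mol. For the 134 steps counted in this class alone the correction has a median of +3.7 kcal/mol and spans +3.3 kcal/mol to +4.4 kcal/mol in four cases of five; the step told here stands inside that range. To estimate the reaction energy in free energy of a further step of this class, add 3.7 kcal/mol to its electronic reaction energy and allow 0.7 kcal/mol (how far that range reaches from its median); both margins are on the correction between the two kinds of energy, neither on the level's own error. Here the rule by the count of molecules leaves -30.6 kcal/mol as it stands, and the calculation gives -26.3 kcal/mol: a gap of 4.3 kcal/mol, outside that rule's margin of 2.8 kcal/mol. By the class's median, -30.6 kcal/mol plus 3.7 kcal/mol, the estimate for this step is -26.9 kcal/mol: a gap of 0.6 kcal/mol to the computed -26.3 kcal/mol, inside the class's margin of 0.7 kcal/mol; of the two the class's rule lands nearer. B3LYP-D3(BJ)/def2-SVP puts this step's electronic reaction energy too high: on the same geometries ωB97M-V/def2-TZVP gives -38.7 kcal/mol.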